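How high is the barrier of the step `[CH3:8][OH:3].COC(=O)c1ccc([C:9](C(F)F)=[O:7])cc1>>[CH2:8]=[O:3].COC(=O)c1ccc([C@H:9](C(F)F)[OH:7])cc1`, and what margin goes with an estimate for a further step of its class?

As drawn, from left to right, this step is an uncatalysed transfer of two hydrogens from an alcohol to a carbonyl group.

The alcohol `[CH3:8][OH:3]` is methanol. Its carbon C8 carries O3 and three hydrogens, among them H8, the hydrogen that reacts at carbon, and O3 carries H3. The carbonyl compound `COC(=O)c1ccc([C:9](=[O:7])C(F)F)cc1` is a ketone. Its carbon C9 is double-bonded to O7 and has two further substituents, a difluoromethyl group and a benzene ring. The carbon of the difluoromethyl group stands next to C9 and bears both fluorines and one hydrogen. The six-membered ring carries a methyl ester group para to C9.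

Two hydrogens pass between the molecules. H8 passes from carbon to carbon: the H8-C8 bond breaks and the H8-C9 bond forms. H3 passes from oxygen to oxygen: the O3-H3 bond breaks and the H3-O7 bond forms. C8-O3 rises to a double bond, and C9-O7 drops to a single bond. The new molecules are formaldehyde, `[CH2:8]=[O:3]`, and the secondary alcohol `COC(=O)c1ccc([C@@H:9]([OH:7])C(F)F)cc1`. In that alcohol O7 bears the former H3, and C9 bears the former H8, O7, the difluoromethyl group and the ring: four different groups, drawn in one configuration.

B3LYP-D3(BJ)/def2-SVP, gas phase, for energies, geometries and harmonic frequencies alike; in this class two molecules meet at the saddle point, and both barriers count from the separated molecules.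

The energy that vibrations keep at absolute zero, the zero-point energy, differs between starting point and saddle point: that difference is added to the electronic barrier.

The electronic barrier of this step, 21.5 kcal/mol, becomes 18.6 kcal/mol with zero-point energy: the correction amounts to -2.9 kcal/mol.

Four in five of 131 counted steps of the class show a correction from -2.9 kcal/mol to -2.0 kcal/mol, median -2.4 kcal/mol; this step's correction lies at the lower end of that range.

The rule to carry over: electronic barrier less 2.4 kcal/mol gives the barrier with zero-point energy, within 0.5 kcal/mol for at least four in five counted steps.

Checked on this step itself: 19.1 kcal/mol from the rule, 18.6 kcal/mol from the calculation, a distance of 0.5 kcal/mol, inside the margin. With the geometries unchanged, a better level, ωB97M-V/def2-TZVP, gives this step an electronic barrier of 30.6 kcal/mol.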